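Start with what stays put: every bond, every ring and every substituent in this set sits on both sides of the step, and start and end are drawn alike. The only thing that changes is the direction one ring faces relative to its partner. A neural network potential named OrbMol v2 provided the geometries and energies. First drawing: `CNC(=O)[NH:10][c:3]1cnc(NCCNc2ccc([N+]([O-])=[O:2])c(N)n2)[n:8][c:6]1-[c:7]1[c:1](Cl)cc(Cl)c[cH:4]1`, molecule A. Its axis C6-C7 joins a pyrimidine ring to a dichlorophenyl ring. N10 on the pyrimidine carries a methylurea group, and across the ring a diamine chain runs out to a pyridine bearing an amino and a nitro group. Of the four atoms beside the axis of molecule A, C3 bears a nitrogen substituent, N8 is bare, C1 bears a chlorine and C4 bears a hydrogen. In the flat form of molecule A C3 lines up with C4, and N8 with C1.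

Second drawing: `C/C(N(C)C)=[N:17]\[c:16]1nc2nc(C)ncc2[cH:18][c:11]1-[c:15]1[c:12](Cl)ccc[c:14]1[Cl:13]`, molecule B. C11 belongs to the pyridine half of a pyridine fused to a methylpyrimidine, and C15 belongs to a dichlorophenyl ring. N17 on C16 is the imine nitrogen of an amidine group, which also has a methyl and a dimethylamino group on its central carbon. Of the four atoms beside the axis of molecule B, C18 bears a hydrogen, C16 bears a nitrogen substituent, C14 bears a chlorine and C12 bears a chlorine. At the saddle point C16 of molecule B faces C14 and C18 faces C12.

Third drawing: `CCc1o[n:19][c:21](-[c:23]2[c:24]([Cl:22])ccc[c:25]2Cl)[c:20]1NC(=O)OCc1c(F)cccc1Cl`, molecule C. Here a dichlorophenyl ring sits on C21 of an isoxazole ring, with an ethyl group on the carbon beside the ring oxygen. The nitrogen on C20 belongs to a carbamate, and its benzyl end carries fluorine and chlorine. Of the four atoms beside the axis of molecule C, C25 bears a chlorine, C24 bears a chlorine, N19 is bare and C20 bears a nitrogen substituent. Going through the plane brings C24 of molecule C past N19 and C25 past C20. Each shows a biaryl-type turn through the plane.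

How do the barriers rank across this set? The zero is the starting minimum, with gas-phase electronic energy. The path for the first drawing runs through a saddle point 8.3 kcal/mol above the start for molecule A. Each barrier comes from one starting conformer only. The angle between the two ring planes of molecule A is about 55° before the turn, 9° at the saddle and about 45° after the turn. Where C3 of molecule A passes C4, H10···H4 closes to 2.01 Å at the saddle. Now look at the far end of the chain: H10 sits on N10, and O2 belongs to the nitro group. The distance H10···O2 of molecule A is 4.6 Å before the turn, 2.1 Å at the saddle and 2.2 Å after the turn. The group joined through N10-C3 of molecule A turns as well. The end minus the start of molecule A comes to 0.6 kcal/mol, and the two count as level.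

Next comes a saddle point 35.0 kcal/mol above the start for molecule B. At the transition state the twist of one ring against the other of molecule B comes to 12°; it is about 75° before the turn and about 75° after the turn. On the edge where C16 of molecule B faces C14, the closest contact at the saddle point is N17···Cl13 at 2.77 Å. End minus start of molecule B is 0.3 kcal/mol, too little to call one the lower.

The last calculation shows a barrier of 19.9 kcal/mol for molecule C. The twist about C23-C21 of molecule C reads 0° in the transition state, against about 70° before the turn and about 75° after the turn. On the edge where C24 of molecule C faces N19, the closest contact at the transition state is Cl22···N19 at 2.71 Å. The end minus the start of molecule C comes to 0.3 kcal/mol, and the two count as level. The potential approximates ωB97M-V with def2-TZVPD.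

Lining up the numbers answers my question. The barriers rise in the order molecule A, molecule C, molecule B. Looking back at the drawings, every axis has a dichlorophenyl ring on one end, while the partner ring changes from pyrimidine to fused pyridine to isoxazole. These are different molecules, so a gap in barrier need not come from the axis alone. The edge pairings listed above name the path behind each number. Each molecule has one computed saddle point here, and more may exist.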